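Question: which bonds have to be made and broken in `CCO[C:2](C)=[O:1].[H][H]>>CCO[CH:2](C)[OH:1]`, and how far does the barrier of this step depend on the level of calculation, among the steps of its kind and for a next one? The steps classed with this one are steps that start from two molecules, taken from a public data set and computed anew; they share one pattern of bonds with it: a carbon-hydrogen bond forms, a hydrogen-oxygen bond forms, a hydrogen-hydrogen bond breaks and a carbon-oxygen double bond becomes a single bond. For the class it counts which bonds change and which of them share an atom, nothing else in the molecules; no member has more than 9 non-hydrogen atoms. C2-Ha forms, O1-Hb forms, Hb-Ha breaks and C2-O1 drops to a single bond. One reactant is ethyl acetate, an ester: its carbonyl carbon C2 carries a methyl group, the doubly bonded O1 and a further oxygen, which links it to an ethyl group. O1 has no other neighbour. The other reactant is molecular hydrogen, two atoms, Hb and Ha, joined to each other and to nothing else. The double bond C2-O1 and the single bond Hb-Ha lie in separate molecules. At the saddle point the reacting atoms C2, O1, Hb and Ha form a ring of four atoms. The product is a hemiacetal, one molecule made from the two: C2 now bears Ha beside its methyl group and two singly bonded oxygens, the ethoxy oxygen and O1, and O1 now bears Hb as a hydroxyl group. Geometries from B3LYP-D3(BJ)/def2-SVP; on them electronic energies in the gas phase, barriers from the separated molecules. From B3LYP-D3(BJ)/def2-SVP to ωB97M-V/def2-TZVP this step's barrier goes from 67.6 kcal/mol to 69.7 kcal/mol: by +2.1 kcal/mol. In its class, 44 steps computed alike, the same change comes to +2.1 kcal/mol in the median and to between +0.9 kcal/mol and +3.1 kcal/mol in eight of ten: this step lies inside that span. What carries over to a next step computed alike is the barrier at B3LYP-D3(BJ)/def2-SVP plus the class's median, with an allowance of 1.2 kcal/mol, as an estimate of the barrier at ωB97M-V/def2-TZVP: in the class itself that held for eight of ten or more of the steps. Taken as it is, this step's barrier at B3LYP-D3(BJ)/def2-SVP misses the one at ωB97M-V/def2-TZVP by 2.1 kcal/mol; once the median is added the distance is 0.0 kcal/mol (the sum: 69.7 kcal/mol): within the allowance. This step is itself among the 44 steps counted.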